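`CO[C:9]([CH:7]=[CH2:8])=[CH2:2].CC(=O)OC[CH:4]=[O:3]`

Notes to self on this step, so I can find it again. The methoxy group sits on C9, and C9 is bonded to the methylene end C2 on one side and to C7 on the other. C7 carries one hydrogen and leads on to the second methylene end, C8. In the other molecule the acetoxymethyl group sits directly on C4, the aldehyde carbon, and C4 is double-bonded to O3. Nothing but hydrogen sits on C2, C8 or O3 apart from their neighbours in the chain.

The step as drawn: `CO[C:9]([CH:7]=[CH2:8])=[CH2:2].CC(=O)OC[CH:4]=[O:3]>>CO[C:9]1=[CH:7][CH2:8][O:3][C@@H:4](COC(C)=O)[CH2:2]1`

As drawn, from left to right, this step is a hetero-Diels-Alder reaction of a diene with a heterodienophile.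

Reading the drawing: C2-C4 forms and C8-O3 forms, so a six-membered ring closes through C2, C4, O3, C8, C7 and C9. C9-C7 rises to a double bond. C2-C9 drops to a single bond, C7-C8 drops to a single bond, and C4-O3 drops to a single bond. The methoxy group stays on C9, now a ring carbon, and the acetoxymethyl group stays on C4.

The saddle point here is exo, with the acetoxymethyl group as the reference group, and the reacting atoms form a ring of six atoms there. It and the minima on both sides were optimised at B3LYP-D3(BJ)/def2-SVP in the gas phase. Every other level below is a single point on those geometries. How high is the barrier at the geometry's own level? How far does that number differ at the other levels, with the structures left as they are?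

What follows is electronic energy at B3LYP-D3(BJ)/def2-SVP in the gas phase, with each barrier counted from the separated molecules, wherever nothing else is named. The starting number is a barrier of 17.8 kcal/mol at B3LYP-D3(BJ)/def2-SVP in the gas phase, in electronic energy, above the separated molecules. Now the single points, one level at a time. The first of them brings a barrier of 23.4 kcal/mol at B3LYP/6-31G(d)//B3LYP-D3(BJ)/def2-SVP in the gas phase, in electronic energy, above the separated molecules. Swapping the basis set gives a barrier of 25.0 kcal/mol at B3LYP/def2-SVP//B3LYP-D3(BJ)/def2-SVP in the gas phase, in electronic energy, above the separated molecules. Putting the dispersion term back and changing the basis set again gives a barrier of 20.6 kcal/mol at B3LYP-D3(BJ)/def2-TZVP//B3LYP-D3(BJ)/def2-SVP in the gas phase, in electronic energy, above the separated molecules. Changing the functional on that basis set brings a barrier of 23.8 kcal/mol at M06-2X/def2-TZVP//B3LYP-D3(BJ)/def2-SVP in the gas phase, in electronic energy, above the separated molecules. One further functional on that basis set gives a barrier of 23.0 kcal/mol at ωB97M-V/def2-TZVP//B3LYP-D3(BJ)/def2-SVP in the gas phase, in electronic energy, above the separated molecules.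

And the energy of the whole step, on the same structures? The geometry's own level has a reaction energy of -29.5 kcal/mol at B3LYP-D3(BJ)/def2-SVP in the gas phase, in electronic energy, between the separate, relaxed molecules of the two sides. The first single point brings a reaction energy of -22.8 kcal/mol at B3LYP/6-31G(d)//B3LYP-D3(BJ)/def2-SVP in the gas phase, in electronic energy, between the separate, relaxed molecules of the two sides. The second gives a reaction energy of -22.6 kcal/mol at B3LYP/def2-SVP//B3LYP-D3(BJ)/def2-SVP in the gas phase, in electronic energy, between the separate, relaxed molecules of the two sides. The third has a reaction energy of -21.8 kcal/mol at B3LYP-D3(BJ)/def2-TZVP//B3LYP-D3(BJ)/def2-SVP in the gas phase, in electronic energy, between the separate, relaxed molecules of the two sides. The fourth brings a reaction energy of -28.8 kcal/mol at M06-2X/def2-TZVP//B3LYP-D3(BJ)/def2-SVP in the gas phase, in electronic energy, between the separate, relaxed molecules of the two sides. The last gives a reaction energy of -28.3 kcal/mol at ωB97M-V/def2-TZVP//B3LYP-D3(BJ)/def2-SVP in the gas phase, in electronic energy, between the separate, relaxed molecules of the two sides.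

Now the barrier shifts against the geometry's own level, in the same order. For the first single point, in electronic energy in the gas phase, the change from B3LYP-D3(BJ)/def2-SVP to B3LYP/6-31G(d)//B3LYP-D3(BJ)/def2-SVP raises the barrier, counted from the separated molecules, by 5.6 kcal/mol. Next comes the dispersion term by itself: at B3LYP-D3(BJ)/def2-SVP, in electronic energy, the D3(BJ) dispersion term lowers the barrier, counted from the separated molecules, by 7.2 kcal/mol. For the third single point, in electronic energy in the gas phase, the change from B3LYP-D3(BJ)/def2-SVP to B3LYP-D3(BJ)/def2-TZVP//B3LYP-D3(BJ)/def2-SVP raises the barrier, counted from the separated molecules, by 2.8 kcal/mol. For the fourth, in electronic energy in the gas phase, the change from B3LYP-D3(BJ)/def2-SVP to M06-2X/def2-TZVP//B3LYP-D3(BJ)/def2-SVP raises the barrier, counted from the separated molecules, by 6.0 kcal/mol. And for the last, in electronic energy in the gas phase, the change from B3LYP-D3(BJ)/def2-SVP to ωB97M-V/def2-TZVP//B3LYP-D3(BJ)/def2-SVP raises the barrier, counted from the separated molecules, by 5.2 kcal/mol.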